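Both paths begin at one and the same structure, `COc1cccc([C@@:9]2(C)[CH:7]=[CH:3][CH2:8][S:2]2(=O)=O)c1`. As drawn, it holds a ring of five atoms: one sulfur bearing two oxygens, and four carbons. S2 is joined to C9 and to C8. C9 bears a methyl group and a methoxyphenyl group, and C8 is a methylene carbon with two hydrogens. Between them lie C7 and C3, linked by the ring's double bond.

The bonds that change are the same on both paths. C9-S2 breaks and C8-S2 breaks, and sulfur dioxide leaves. C9-C7 rises to a double bond, C3-C8 rises to a double bond, and C7-C3 drops to a single bond. What differs is the arrangement at the new double bond between C9 and C7: one path is `COc1cccc([C@@:9]2(C)[CH:7]=[CH:3][CH2:8][S:2]2(=O)=O)c1>>COc1cccc(/[C:9](C)=[CH:7]\[CH:3]=[CH2:8])c1.O=[S:2]=O` and ends in the Z-alkene, the other is `COc1cccc([C@@:9]2(C)[CH:7]=[CH:3][CH2:8][S:2]2(=O)=O)c1>>COc1cccc(/[C:9](C)=[CH:7]/[CH:3]=[CH2:8])c1.O=[S:2]=O` and ends in the E-alkene.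

The drawing holds neither distances nor energies, and a sceptic asks for both. How far has S2 moved from each of its two carbons at each transition state? What barrier does each path show? And once the barriers are known, does anything in the geometry go along with them?

The terms come first: the charges are IAO charges and the bond orders are of Wiberg's kind, in the IAO basis, at B3LYP-D3(BJ)/def2-SVP.

Start with the Z-alkene path. C9 and C8 carry different groups, and the two bonds to S2 need looking at one by one. How do the two distances stand in the optimised saddle point? C9-S2 at the Z-alkene transition state, 2.49 Å, is longer than C8-S2, 2.23 Å. The same question goes to the E-alkene path. C9-S2 at the E-alkene transition state, 2.41 Å, is longer than C8-S2, 2.28 Å. Where on the way from reactant to products do these two structures stand? The transition state is central in both paths.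

Distances carry no height, and a height needs a stated zero. Barriers are counted from the reactant at its lowest located minimum; unless something else is named they are given in electronic energy, in the gas phase, at ωB97M-V/def2-TZVP//B3LYP-D3(BJ)/def2-SVP. Set side by side in the calculation, from the E-alkene path to the Z-alkene path the barrier in electronic energy above the reactant at its lowest located minimum at ωB97M-V/def2-TZVP//B3LYP-D3(BJ)/def2-SVP in the gas phase goes down by 1.6 kcal/mol, from 33.7 kcal/mol to 32.1 kcal/mol. On these barriers, the Z-alkene path is favoured over the E-alkene path, of the paths computed.

A careful reader now checks that gap from two sides. What of the ends of the two paths, the diene and sulfur dioxide on each? The reaction energy in electronic energy between the separate, relaxed molecules of the two sides at ωB97M-V/def2-TZVP//B3LYP-D3(BJ)/def2-SVP in the gas phase on the E-alkene path, 14.8 kcal/mol, and that on the Z-alkene path, 14.3 kcal/mol, are about the same. And does the gap hang on the method used for the energies? With the same structures and the method of the geometry, the barrier in electronic energy above the reactant at its lowest located minimum at B3LYP-D3(BJ)/def2-SVP in the gas phase on the Z-alkene path, 18.5 kcal/mol, is lower than that on the E-alkene path, 20.2 kcal/mol.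

That leaves the transition states themselves. Do the three atoms that lose bonds to each other carry different charges on the two paths? The two paths are about the same in the charge on C9, the charge on C8 and the charge on S2, all at the transition state. The distances remain, taken bond by bond across the pair. For the bond to the carbon with the two substituents, C9-S2 at the Z-alkene transition state, 2.49 Å, is longer than that bond at the E-alkene transition state, 2.41 Å. For the bond to the methylene carbon, C8-S2 at the Z-alkene transition state, 2.23 Å, is shorter than that bond at the E-alkene transition state, 2.28 Å.

Does the barrier go along with the C9-S2 distance at the transition state?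

In this pair the lower barrier in electronic energy above the reactant at its lowest located minimum at ωB97M-V/def2-TZVP//B3LYP-D3(BJ)/def2-SVP in the gas phase goes with the longer C9-S2 distance at the transition state.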